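`[N-:9]=[N+:2]=[O:1].COC(C[C:5]#[CH:4])OC`

The ring of atoms in which the bonds change has five members, O1, N2, N9, C5 and C4, in the reaction `[N-:9]=[N+:2]=[O:1].COC(C[C:5]#[CH:4])OC>>COC(C[c:5]1[n:9][n:2][o:1][cH:4]1)OC`. The step drawn here, read from left to right, is a 1,3-dipolar cycloaddition of nitrous oxide to an alkyne. Nitrous oxide, `[N-:9]=[N+:2]=[O:1]`, is an open chain of three atoms with N2 in the middle; N2-N9 and O1-N2 are both drawn as double bonds, N9 carries a negative formal charge and N2 a positive one. The alkyne, `COC(C[C:5]#[CH:4])OC`, has its triple bond C4-C5 at the end of the chain: C4 bears one hydrogen, and C5 bears a methylene group that leads on to a carbon with two methoxy groups. The product side holds one molecule, `COC(C[c:5]1[n:9][n:2][o:1][cH:4]1)OC`, a neutral ring of one oxygen, two nitrogen and two carbon atoms. Two bonds are new there. O1-C4 forms between the oxygen end of nitrous oxide and the hydrogen-bearing carbon of the alkyne, and N9-C5 forms between the nitrogen end and the carbon that bears the methylene group. No bond is gone from the drawing. C4-C5, a triple bond on the reactant side, stands as a ring bond on the product side; O1-N2 and N2-N9, double bonds in nitrous oxide, stand as ring bonds as well, and both formal charges are gone. Both reaction energies are taken between the separate, relaxed molecules of the two sides, the reactant side's energy being taken off the product side's; in this class two molecules become one; the geometries, the harmonic frequencies and the energies all come from one level, B3LYP-D3(BJ)/def2-SVP in the gas phase; free energies are for ideal gases at 298.15 K, each species at 1 atm; the entropy term of a correction is minus that temperature times the change of entropy, so a loss of entropy gives it a plus sign. This step's reaction energy is -46.5 kcal/mol in electronic energy and -31.5 kcal/mol in free energy: a correction of +15.0 kcal/mol. Two molecules end as one, so free motion has turned into vibration: the entropy term alone comes to +12.5 kcal/mol; the rest of the correction, +2.5 kcal/mol, is zero-point energy and thermal enthalpy. Over all 30,148 computed steps in which two molecules become one, whatever their class, none larger than 28 non-hydrogen atoms, +18.1 kcal/mol is the median correction, and from +16.0 kcal/mol to +19.8 kcal/mol lie four in five; for a step whose class is not counted, that gives the rule by the count of molecules: electronic reaction energy plus 18.1 kcal/mol, margin 2.1 kcal/mol. The margin is too narrow for some kinds of joining, though, whose correction is only about 15 kcal/mol. The 119 steps counted for this class have their median correction at +15.0 kcal/mol, and four in five of the corrections lie between +14.5 kcal/mol and +16.3 kcal/mol; the step told here stands inside that range. The class's rule gives a further step's reaction energy in free energy as its electronic reaction energy plus 15.0 kcal/mol, and its margin is 1.3 kcal/mol, that range's farthest reach from its median, which covers at least four in five of the counted steps; such a margin covers the correction alone and says nothing of how accurate either reaction energy is. This step by the count of molecules: -28.4 kcal/mol, against -31.5 kcal/mol from the calculation, a gap of 3.1 kcal/mol, outside the count's margin of 2.1 kcal/mol. With the class's median, -46.5 kcal/mol plus 15.0 kcal/mol, the estimate for this step, -31.5 kcal/mol, meets the computed value to the tenth; on this step the class's rule is the closer of the two.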